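Given `[CH2:1]=[N+:3](C)[N-:5]C(C)=O` and `[CH:9]#[C:2]Br`, which of the two ways of joining them into a ring has the lower barrier, and how do the two transition states compare?

Both paths start from the same two molecules and differ in one thing: which carbon of the triple bond goes to which end of the partner. In `[CH2:1]=[N+:3](C)[N-:5]C(C)=O` the methylene end C1 is double-bonded to N3, which also bears a methyl group, and N3 is single-bonded to N5, which bears the acetyl group. The formal charges are plus on N3 and minus on N5. In `[CH:9]#[C:2]Br` the triple bond joins C2, which bears the bromine, to C9, which bears a hydrogen.

On the substituted carbon at carbon path, the bromine-bearing C2 bonds to the methylene end: C1-C2 forms and N5-C9 forms, as in `CC(=O)[N-:5][N+:3](C)=[CH2:1].Br[C:2]#[CH:9]>>CC(=O)[N:5]1[N:3](C)[CH2:1][C:2](Br)=[CH:9]1`. On the substituted carbon at nitrogen path the pairing is crossed: C1-C9 forms and N5-C2 forms, as in `CC(=O)[N-:5][N+:3](C)=[CH2:1].Br[C:2]#[CH:9]>>CC(=O)[N:5]1[N:3](C)[CH2:1][CH:9]=[C:2]1Br`. On both paths C1-N3 drops to a single bond and the triple bond between C2 and C9 drops to a double bond. Both products, `CC(=O)N1C=C(Br)CN1C` and `CC(=O)N1C(Br)=CCN1C`, are five-membered rings with the two nitrogens adjacent. They differ in where the bromine stands: in the one on the ring carbon next to the methylene carbon, in the other on the ring carbon bonded to the acetyl-bearing nitrogen.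

Several things are open. How far have the new bonds come at each transition state? How high is each barrier? Which charges do the reacting atoms carry at the two transition states, and how do the two reaction energies stand?

Take the new bonds. By bond order is meant the Wiberg bond order in the IAO basis, by charge the IAO charge, at B3LYP-D3(BJ)/def2-SVP. Each path has two new bonds to watch. For the pairing of the methylene end with the bromine-bearing carbon, C1-C2 has made 25% of its change in bond order at the transition state of the substituted carbon at carbon path, and N5-C9 has made 19% of its change in bond order. For the crossed pairing, C1-C9 has made 27% of its change in bond order at the transition state of the substituted carbon at nitrogen path, and N5-C2 has made 18% of its change in bond order. Where on the way to the product do the saddle points stand? The transition state is early in both paths.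

Now the heights. Energies are given in electronic energy at ωB97M-V/def2-TZVP//B3LYP-D3(BJ)/def2-SVP in the gas phase, unless something else is named, and a barrier is counted from the separated molecules. Across the fork, from the substituted carbon at carbon path to the substituted carbon at nitrogen path the barrier in electronic energy above the separated molecules at ωB97M-V/def2-TZVP//B3LYP-D3(BJ)/def2-SVP in the gas phase goes up by 1.3 kcal/mol, from 12.1 kcal/mol to 13.4 kcal/mol. On these barriers, the substituted carbon at carbon path is favoured over the substituted carbon at nitrogen path, of the paths computed.

What sets the two saddle points apart? Start with the charges, atom by atom, and with the methylene end, which takes a new bond on both paths: the charge on C1 at the transition state of the substituted carbon at carbon path, -0.15 e, and that at the transition state of the substituted carbon at nitrogen path, -0.15 e, are about the same. The remaining reacting atoms carry -0.31 e on N5 at the transition state of the substituted carbon at carbon path, -0.22 e on C2 and -0.18 e on C9. Their counterparts across the fork carry -0.33 e on N5 at the transition state of the substituted carbon at nitrogen path, -0.26 e on C9 and -0.15 e on C2. In these lists C2 is the atom with the bromine and C9 the atom with the hydrogen on both paths.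

Each product has its own reaction energy, and the reaction energy in electronic energy between the separate, relaxed molecules of the two sides at ωB97M-V/def2-TZVP//B3LYP-D3(BJ)/def2-SVP in the gas phase on the substituted carbon at carbon path, -66.1 kcal/mol, is lower than that on the substituted carbon at nitrogen path, -61.5 kcal/mol. The calculation also has the two barriers at a second level, and the barrier in electronic energy above the separated molecules at B3LYP-D3(BJ)/def2-SVP in the gas phase on the substituted carbon at carbon path, 7.2 kcal/mol, and that on the substituted carbon at nitrogen path, 8.1 kcal/mol, are about the same.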